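`[CH:5]#[N+:8][O-:3].C[C:7](C)=[CH2:2]>>C[C:7]1(C)[CH:5]=[N:8][O:3][CH2:2]1`

`Clc1ccccc1[C:5]#[N+:8][O-:3].C[C:7](C)=[CH2:2]>>C[C:7]1(C)[C:5](c2ccccc2Cl)=[N:8][O:3][CH2:2]1`

The two reactions drawn here belong to one class: read from left to right, each is a 1,3-dipolar cycloaddition of a nitrile oxide to an alkene.

The alkene stays the same in both reactions: it is isobutene, with its methylene end C2 double-bonded to C7 and two methyl groups on C7. The three-atom unit of the nitrile oxide stays the same as well: C5 is triple-bonded to a positively charged N8, and N8 is bonded to a negatively charged O3. Two bonds form between the partners, C5-C7 and O3-C2, tying the ends of that unit to the two alkene carbons. No bond breaks outright. In the same step, C5-N8 drops to a double bond and C7-C2 drops to a single bond. The one change between the reactions is the group on C5, a reacting atom that gains the new bond to C7. In the hydrogen member, that group is a single hydrogen atom. In the 2-chlorophenyl member, it is a benzene ring joined to C5 through one ring carbon, with chlorine on the ring carbon next to it. Each product is a neutral five-membered ring running C5, N8, O3, C2, C7 and back to C5, with the two methyl groups still on C7 and the varied group still on C5.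

Which barrier is the lower is said only for gaps over 1.0 kcal/mol; each structure is the one optimised at B3LYP-D3(BJ)/def2-SVP, whatever the level of its energy; every barrier below is an electronic energy in the gas phase; both members' barriers are counted from the separated molecules.

At B3LYP/def2-SVP one finds a barrier of 19.7 kcal/mol for the hydrogen member and of 22.6 kcal/mol for the 2-chlorophenyl member; the gap is 2.9 kcal/mol, and the lower barrier is the hydrogen member's.

At B3LYP-D3(BJ)/def2-SVP the calculation gives 14.1 kcal/mol for the hydrogen member and 12.7 kcal/mol for the 2-chlorophenyl member; the gap is 1.4 kcal/mol, and the lower barrier is the 2-chlorophenyl member's.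

Going from B3LYP/def2-SVP to B3LYP-D3(BJ)/def2-SVP, the barrier of the hydrogen member moves by -5.6 kcal/mol, that of the 2-chlorophenyl member by -9.9 kcal/mol; with its sign, as the 2-chlorophenyl member's barrier less the hydrogen member's, the gap reads +2.9 kcal/mol and then -1.4 kcal/mol: a move of 4.3 kcal/mol.

Among 781 counted pairs that 884 reactions of the class form, a gap moves by 0.5 kcal/mol in the median where a barrier moves by 7.6 kcal/mol (sizes alone), and by 1.2 kcal/mol or less in eight pairs of ten; the order that is called at B3LYP/def2-SVP, in 420 pairs, stands at B3LYP-D3(BJ)/def2-SVP in 353, is turned round in 8 and is too close to call in 59; this pair is among those counted.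

With a further pair of the class in view, take the gap at B3LYP/def2-SVP as the estimate of the gap at B3LYP-D3(BJ)/def2-SVP, usually to within 1.2 kcal/mol; the barriers themselves move at least twice as far: 7.6 kcal/mol in the median against 0.5 kcal/mol; the 1.2 kcal/mol comes from the spread of the gaps' moves and holds nothing of the error of either level.

Here the gap moves by 4.3 kcal/mol and so lies beyond the 1.2 kcal/mol that eight of ten keep; the order of the two turns round, from the hydrogen member as the lower at B3LYP/def2-SVP to the 2-chlorophenyl member at B3LYP-D3(BJ)/def2-SVP.

How often such an estimate holds was counted on some computed cases of the class; for further cases it may hold less often.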